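`C/[C:8](=[CH:4]/[C:9](C(F)(F)F)=[O:2])[O:7][C:1](=O)c1ccccc1F>>C[C:8](/[CH:4]=[C:9](/C(F)(F)F)[O:2][C:1](=O)c1ccccc1F)=[O:7]`

`COC(=O)C[C:1](=O)[O:7]/[C:8](C)=[CH:4]\[C:9](C(F)(F)F)=[O:2]>>COC(=O)C[C:1](=O)[O:2]/[C:9](C(F)(F)F)=[CH:4]\[C:8](C)=[O:7]`

As drawn, from left to right, either reaction is a 1,5-shift of an acyl group between the two oxygens of an enol ester of a 1,3-dicarbonyl compound.

The single change between the two structures is the group on C1: a 2-fluorophenyl ring in the 2-fluorophenyl member, and a (methoxycarbonyl)methyl chain in the (methoxycarbonyl)methyl member. The rest of the drawing is shared. Each reactant is an enol ester. O7 sits on C8, which also carries a methyl group and is double-bonded to C4, a carbon with one hydrogen. C4 is bonded to C9, a ketone carbon with O2 as its carbonyl oxygen and a trifluoromethyl group as its other substituent. C1 is the ester carbonyl carbon, joined to O7.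

In both reactions, O2-C1 forms and O7-C1 breaks. Along the chain between the two oxygens, C8-O7 rises to a double bond, C4-C8 drops to a single bond, C9-C4 rises to a double bond and O2-C9 drops to a single bond. The varied group is bonded directly to C1, the atom that gains the bond to O2 and loses the bond to O7. In the ring, the fluorine stands on the carbon next to the one attached to C1. In the chain, a methylene carbon attached to C1 carries the methyl ester.

Each product is an enol ester as well. C8 is now a methyl ketone carbon with O7 as its carbonyl oxygen, and O2 carries the acyl group on C9, the carbon that bears the trifluoromethyl group.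

Two barriers that lie 1.0 kcal/mol or less apart count as too close to call; the energies at both levels rest on the geometries optimised at B3LYP-D3(BJ)/def2-SVP; for either member a barrier is the height above the reactant at its lowest located minimum; the barriers are given in electronic energy, in the gas phase.

The barriers at B3LYP-D3(BJ)/def2-SVP are 13.8 kcal/mol for the 2-fluorophenyl member and 12.8 kcal/mol for the (methoxycarbonyl)methyl member; at 1.0 kcal/mol apart the two are too close to call.

At B3LYP-D3(BJ)/def2-TZVP, the 2-fluorophenyl member has a barrier of 14.6 kcal/mol and the (methoxycarbonyl)methyl member one of 13.5 kcal/mol, a gap of 1.1 kcal/mol with the (methoxycarbonyl)methyl member as the lower.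

From B3LYP-D3(BJ)/def2-SVP to B3LYP-D3(BJ)/def2-TZVP the 2-fluorophenyl member's barrier moves by +0.8 kcal/mol and the (methoxycarbonyl)methyl member's by +0.7 kcal/mol; the gap between the two, counted as the (methoxycarbonyl)methyl member's barrier less the 2-fluorophenyl member's, changes from -1.0 kcal/mol to -1.1 kcal/mol, by 0.1 kcal/mol.

Over 311 counted pairs, made of 235 reactions of this class, the same change of level moves a barrier by 0.3 kcal/mol in the median and a pair's gap by 0.3 kcal/mol, sizes without sign; eight of ten gaps move by 0.7 kcal/mol or less; the order that is called at B3LYP-D3(BJ)/def2-SVP, in 175 pairs, stands at B3LYP-D3(BJ)/def2-TZVP in 144, is turned round in none and is too close to call in 31; the count takes in this pair too.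

As for a further pair of this class, the estimate of the gap at B3LYP-D3(BJ)/def2-TZVP is the gap at B3LYP-D3(BJ)/def2-SVP, to within 0.7 kcal/mol in eight cases of ten; a barrier's own median move, 0.3 kcal/mol, does not exceed a gap's 0.3 kcal/mol; the 0.7 kcal/mol comes from the spread of the gaps' moves and says nothing of the error of either level.

This pair's own move of the gap, 0.1 kcal/mol, lies within the 0.7 kcal/mol that covers eight cases of ten; too close to call at B3LYP-D3(BJ)/def2-SVP, the pair's order is called at B3LYP-D3(BJ)/def2-TZVP: the (methoxycarbonyl)methyl member has the lower barrier.

How often such an estimate holds was counted on some computed cases of the class; for further cases it may hold less often.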